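A: As drawn in `C1N2C(=O)N([C@@H]1C=C(C)[C@H]2C(=O)N)O[C@@](C)(F)[C:8](=O)[O-:3].[CH2:2](C=C)[Br:9]>>C1=C([C@H](N2C(=O)N([C@H]1C2)O[C@@](C)(F)[C:8]([O:3][CH2:2]C=C)=O)C(=O)N)C.[Br-:9]`, C2 is a methylene carbon that bears Br9 and is joined to a vinyl group. O3 is a carboxylate oxygen on C8, and the carbon next to C8 bears fluorine, a methyl group and an oxygen.

B: Which bonds have to change?

A: O3-C2 forms and C2-Br9 breaks. The change drawn is a displacement of halide from an alkyl halide by a carboxylate.

B: What would one expect from these structures alone?

A: The forecaster reasoned that the fluorine and the oxygen near C8 would make this carboxylate a weaker nucleophile. It expected the vinyl group and the good leaving group to work against that. The forecaster concluded that the barrier should lie above that of a strongly basic anion and below that of a poor nucleophile.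

B: And the geometry of the transition state?

A: The forecaster pictured a stretched C2-Br9 bond and an O3-C2 bond that should be long. It reasoned that the weakened nucleophile would make the structure slightly later than for a simple carboxylate, and that an exothermic step would keep the oxygen distant.

B: What are the lengths?

A: The computation returns C2-Br9 of length 1.98 Å at the path's reactant end and O3-C2 at 1.46 Å at the product end of the path. The optimised structure between them has lengths of 2.06 Å for O3-C2 and 2.47 Å for C2-Br9 at the saddle. On the forming bond, the guess of 2.04 Å for O3-C2 lay 0.02 Å too short. The forecast of 2.36 Å for C2-Br9 proved 0.11 Å too short.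

B: How far have those bonds changed there?

A: GFN2-xTB gave charges and Wiberg bond orders. They give an O3-C2 bond order of 0.27 at the transition state and a C2-Br9 bond order of 0.50. The three reacting atoms make an angle O3-C2-Br9 of 167° in the transition state.

B: Which partner gives electrons?

A: The substrate has given up charge at the transition state, and the allyl bromide has taken up charge at the transition state.

B: How high is the barrier?

A: The measure is gas-phase electronic energy, from the partners' complex, unless noted. OrbMol v2 (a neural network potential) produced both energies and geometries. The climb comes out as a barrier of 14.5 kcal/mol. The blind forecast of 14.0 kcal/mol for the barrier was 0.5 kcal/mol too low. One starting conformer underlies the barrier. The potential imitates ωB97M-V/def2-TZVPD.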